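`C#[C:4][C:1](=O)O.C=[C:6]=[C:9](C)C`

The bonds change in a ring of four reacting atoms at the saddle point, C1, C4, C6 and C9, and the step is `C#[C:4][C:1](=O)O.C=[C:6]=[C:9](C)C>>C#[C:4][C:6](=C)[C:9](C)(C)[C:1](=O)O`. The steps classed with this one are steps that start from two molecules, taken from a public data set and computed anew; they share one pattern of bonds with it: two carbon-carbon bonds form, a carbon-carbon bond breaks and a carbon-carbon double bond becomes a single bond. The sorting looks at the changing bonds and at which of them share an atom, at nothing beyond in the molecules; the members hold up to 10 non-hydrogen atoms.

Worth spelling out the partners for later. Propiolic acid, `C#[C:4][C:1](=O)O`, is one of them. Its carboxylic acid carbon, C1, carries the carbonyl oxygen and the hydroxyl group, and its single bond to carbon runs to C4. C4 is the inner carbon of a terminal alkyne, whose outer carbon bears the hydrogen. The other partner is `C=[C:6]=[C:9](C)C`, an allene: a methylene end double-bonded to C6, and C6 double-bonded to C9. C6 has those two double bonds and nothing else on it. C9 carries two methyl groups. Both molecules are neutral as drawn.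

At the saddle point each partner brings one edge of the reacting ring: C1-C4 from the acid, C9-C6 from the allene. By label: C1-C4 breaks, C9-C1 forms, C6-C4 forms, and C9-C6 drops to a single bond. What is new in the product, `C#[C:4][C:6](=C)[C:9](C)(C)[C:1](=O)O`: C9 is a quaternary carbon bearing the carboxylic acid group through C1, alongside its two methyl groups and C6. C6 is an alkene carbon, with the methylene end double-bonded to it and the alkyne on it through C4.

In this class two molecules meet at the saddle point; level, geometries and harmonic frequencies: B3LYP-D3(BJ)/def2-SVP, gas phase; both barriers count from the separated molecules. Zero-point energy is what a molecule's vibrations keep at absolute zero; a barrier takes in its change from starting point to saddle point. In electronic energy the barrier is 68.7 kcal/mol, with zero-point energy 67.6 kcal/mol: this step's correction comes to -1.1 kcal/mol. 186 of this class's steps give a median correction of +0.9 kcal/mol; their middle four fifths span +0.1 kcal/mol to +1.5 kcal/mol; the step told here lies under that range. The rule to carry over: electronic barrier plus 0.9 kcal/mol gives the barrier with zero-point energy, within 0.8 kcal/mol for at least four in five counted steps. 68.7 kcal/mol plus 0.9 kcal/mol makes 69.6 kcal/mol; computed: 67.6 kcal/mol; the gap, 2.0 kcal/mol, lies outside the margin.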